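Which groups sit on the atoms that must react? The step as drawn is `Cc1ccc([N:1]=[N+:3]=[N-:6])cc1.C[CH:4]=[CH2:7]>>Cc1ccc([N:1]2[N:3]=[N:6][C@@H:4](C)[CH2:7]2)cc1`. On the azide, N1 carries a benzene ring with a methyl group at the para position, and N6 is the bare terminal nitrogen. On the alkene, C4 bears a methyl group and C7 is a methylene end. The new bonds N1-C7 and N6-C4 form, so a ring of five atoms closes: N1, N3, N6, C4 and C7. In the same step, N1-N3 drops to a single bond and C7-C4 drops to a single bond.

The step drawn here, read from left to right, is a 1,3-dipolar cycloaddition of an azide to an alkene.

What height should one look for, given only these structures? The forecaster reasoned that neither partner carried a strongly donating or withdrawing group. It expected a sluggish addition for that reason. It thought the azide would pay for losing some conjugation with the ring. And the energy of the whole step? The forecaster reasoned that one alkene pi bond and the azide's second pi system would be traded for two new sigma bonds. It expected the three adjacent ring nitrogens to cost energy. The step should therefore run clearly downhill by a moderate amount.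

Before any number can answer this, one has to know what is being counted. What follows is electronic energy at ωB97M-V/def2-TZVP on geometries from B3LYP-D3(BJ)/def2-SVP in the gas phase, with each barrier counted from the separated molecules, wherever nothing else is named. For the climb to the saddle point, the calculation finds a barrier that comes to 20.2 kcal/mol in electronic energy above the separated molecules at ωB97M-V/def2-TZVP//B3LYP-D3(BJ)/def2-SVP in the gas phase. On the height of that climb, the blind forecast of 24.5 kcal/mol for the barrier in electronic energy above the separated molecules at ωB97M-V/def2-TZVP//B3LYP-D3(BJ)/def2-SVP in the gas phase came out 4.3 kcal/mol too high.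

Does that figure depend on the starting point? The two partners also form a complex at the reactant end of the path, and the saddle point then stands at a barrier that comes to 24.1 kcal/mol in electronic energy above the complex of the two partners at ωB97M-V/def2-TZVP//B3LYP-D3(BJ)/def2-SVP in the gas phase.

What remains if the geometries stay fixed and only the method is exchanged? The barrier in electronic energy above the separated molecules in the gas phase, always with the saddle point and the minima on both sides as optimised at B3LYP-D3(BJ)/def2-SVP, comes to 14.1 kcal/mol at B3LYP-D3(BJ)/def2-SVP, 16.6 kcal/mol at PBE0-D3(BJ)/def2-TZVP, 18.3 kcal/mol at ωB97X-D/def2-SVP, 21.9 kcal/mol at ωB97X-D/def2-TZVP and 20.2 kcal/mol at ωB97M-V/def2-TZVP. The shifts deserve a look one at a time. Going from B3LYP-D3(BJ)/def2-SVP to PBE0-D3(BJ)/def2-TZVP//B3LYP-D3(BJ)/def2-SVP, in electronic energy in the gas phase, raises the barrier, counted from the separated molecules, by 2.5 kcal/mol. The next comparison keeps the basis of the geometry's own level: going from B3LYP-D3(BJ)/def2-SVP to ωB97X-D/def2-SVP//B3LYP-D3(BJ)/def2-SVP, in electronic energy in the gas phase, raises the barrier, counted from the separated molecules, by 4.2 kcal/mol. The last one changes the basis as well: going from B3LYP-D3(BJ)/def2-SVP to ωB97X-D/def2-TZVP//B3LYP-D3(BJ)/def2-SVP, in electronic energy in the gas phase, raises the barrier, counted from the separated molecules, by 7.8 kcal/mol.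

Where does the step lead once the ring has closed?

The path shows a reaction energy that comes to -27.3 kcal/mol in electronic energy between the minima at the two ends of the path at ωB97M-V/def2-TZVP//B3LYP-D3(BJ)/def2-SVP in the gas phase. The geometry's own method gives a reaction energy that comes to -23.8 kcal/mol in electronic energy between the minima at the two ends of the path at B3LYP-D3(BJ)/def2-SVP in the gas phase. The two sides, taken apart, show a reaction energy that comes to -31.2 kcal/mol in electronic energy between the separate, relaxed molecules of the two sides at ωB97M-V/def2-TZVP//B3LYP-D3(BJ)/def2-SVP in the gas phase. The blind forecast of -22.0 kcal/mol for the reaction energy in electronic energy between the separate, relaxed molecules of the two sides at ωB97M-V/def2-TZVP//B3LYP-D3(BJ)/def2-SVP in the gas phase came out 9.2 kcal/mol too high.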